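Starting from `C[Si](C)(C)C/[C:6]([CH-:7][N+:3]#[C:2]C)=[N:8]\C>>C[Si](C)(C)C[c:6]1[cH:7][n:3][c:2](C)[n:8]1C`, one bond has to be made, C2-N8, and none has to be broken. As drawn, from left to right, this step is a ring closure of a C-imidoyl nitrile ylide to an imidazole. The open-chain reactant is the nitrile ylide: C2 carries a methyl group and is drawn triply bonded to N3, which bears the formal plus charge. N3 is joined to C7, a carbon with one hydrogen and the formal minus charge. C7 is joined to C6, the imidoyl carbon, which carries a trimethylsilylmethyl group and is drawn doubly bonded to N8, and N8 carries a methyl group. The new bond C2-N8 closes a five-membered ring of C2, N3, C7, C6 and N8. C6-N8 drops to a single bond and C7-C6 rises to a double bond. C2-N3 is drawn double in the product. The product is a neutral imidazole with no formal charges, in which N3 bears no substituent and the methyl groups stand on the neighbouring ring atoms C2 and N8. A barrier is counted from the reactant at its lowest located minimum; no structure was relaxed in a solvent model: each such model acts on the gas-phase geometries as they are; the barriers told here are electronic energies, all at B3LYP-D3(BJ)/def2-SVP. From the gas phase to a conductor-like polarizable continuum model of toluene this step's barrier goes from 2.8 kcal/mol to 3.4 kcal/mol; that makes a shift of +0.6 kcal/mol. Among the steps counted for the class, 64 in all, the shifts centre on a median of +0.5 kcal/mol, with eight of ten inside +0.2 kcal/mol to +0.8 kcal/mol; this step, itself counted, lies within that span. With a further step of the class in view, the barrier in the gas phase plus 0.5 kcal/mol serves as the estimate of the one in the conductor-like model of toluene; the margin on that is 0.3 kcal/mol, the farthest that the span runs from its median; the margin is as wide as the shift scatters in the class and says nothing of a model's accuracy; at 0.3 kcal/mol the margin is over half of the median's 0.5 kcal/mol: the rule says which way the barrier shifts rather than how far. On the present step 2.8 kcal/mol plus 0.5 kcal/mol comes out at 3.3 kcal/mol; the calculation in the conductor-like model of toluene gives 3.4 kcal/mol, a distance of 0.1 kcal/mol, inside the margin; without the 0.5 kcal/mol of the rule the gap is 0.6 kcal/mol.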